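Groups first, straight off the drawing: `COC(OC)[C-:8]([CH:4]=[CH2:1])[N+:7]#[C:9]C>>COC(OC)[C:8]1=[CH:4][CH2:1][C:9](C)=[N:7]1`. C8 is the carbanion carbon, with the formal negative charge, and three things hang on it: a dimethoxymethyl group, which is one carbon with two methoxy groups and a hydrogen; the vinyl group, which is C4 with its one hydrogen and C1 as the methylene end; and N7. N7 has the formal positive charge and a triple bond to C9, and C9 carries a methyl group. Worth noting for later: C1 has nothing on it but its two hydrogens, and the methyl is the only group on C9. The reactant is an open chain, neutral overall, with the two charges on neighbouring atoms. The two ends of the chain meet: C9-C1 forms. In the same step C4-C1 drops to a single bond, C8-C4 rises to a double bond, and C9-N7 goes from triple to double. The product is a neutral five-membered ring containing one nitrogen. C1 is now a ring methylene, and C9 is a ring carbon bearing the methyl. For this reaction's class there is a card (a summary in numbers, counted over reactions of one class), made from 42 reactions that we computed ourselves; as drawn, each is a 1,5-electrocyclisation of a C-vinyl nitrile ylide; all of them start from a C-vinyl nitrile ylide with methyl on the nitrile carbon and a second group on the carbanion carbon. All energies here are electronic, at ωB97M-V/def2-TZVP//B3LYP-D3(BJ)/def2-SVP in the gas phase, and a barrier is measured from the minimum at the reactant end of the path. The card's barriers have a median of 8.9 kcal/mol; eight of ten lie between 7.8 kcal/mol and 9.3 kcal/mol. Estimating each member by the median of all the others gives a mean absolute error of 0.4 kcal/mol, and 98% of the members come out within two kcal/mol. Without this reaction in the count the card's median, its estimate, is 8.9 kcal/mol. Computed for this reaction itself, the barrier is 9.1 kcal/mol. This barrier lies inside the span in which eight of ten of the card's barriers lie. The estimate came out 0.2 kcal/mol too low, a miss smaller than the card's mean error of 0.4 kcal/mol. At the saddle point, C9-C1: between 2.41 Å and 2.47 Å in eight of ten of the card's reactions, 2.43 Å by the card's estimate, 2.44 Å in the calculation.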